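`CC[O:2][C:8]1(CO[Si](C)(C)C)[N:5]=[N:4]1`

Start with the reactant: C8 is the ring carbon, and besides its two nitrogens it carries an ethoxy group through O2 and a methylene carbon bonded to the oxygen of a trimethylsilyl ether. Drawn out, the reaction is `CC[O:2][C:8]1(CO[Si](C)(C)C)[N:5]=[N:4]1>>CC[O:2][C:8]CO[Si](C)(C)C.[N:5]#[N:4]`.

As drawn, from left to right, this step is a loss of dinitrogen from a diazirine to a carbene.

The reactant `CC[O:2][C:8]1(CO[Si](C)(C)C)[N:5]=[N:4]1` has a three-membered ring of C8, N5 and N4, with N5 and N4 joined by a double bond. N5 and N4 carry no substituent, and C8 carries no hydrogen. The silicon stands three bonds away from C8. The step breaks two bonds, C8-N5 and C8-N4, and the drawing marks none as forming. The two products are `CC[O:2][C:8]CO[Si](C)(C)C`, where C8 now bears just O2 and the methylene carbon, and `[N:5]#[N:4]`, where N5 and N4 bear only each other through a triple bond.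

The two barriers are taken from the reactant at its lowest located minimum; one level serves throughout, B3LYP-D3(BJ)/def2-SVP in the gas phase, for geometries and harmonic frequencies too; in this class one molecule passes through the saddle point. No vibration is ever at rest; what all of them keep at absolute zero is the zero-point energy, and its change enters the barrier. On this step a correction of -2.0 kcal/mol links the electronic barrier, 24.7 kcal/mol, to the barrier with zero-point energy, 22.7 kcal/mol. A median correction of -2.2 kcal/mol comes from 106 counted steps of the class; the range -2.4 kcal/mol to -1.7 kcal/mol covers four of five; the step told here lies inside that range. The class's lesson for a further step: electronic barrier less 2.2 kcal/mol for the barrier with zero-point energy; a margin of 0.5 kcal/mol covered at least four in five counted steps. What the median correction gives here, 22.5 kcal/mol, misses the computed 22.7 kcal/mol by 0.2 kcal/mol: inside the margin.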